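`[H]/N=[C:6](\C)[NH:4]/[CH:9]=[CH:8]\O`

Notes to self on this rearrangement. The ring of reacting atoms at the saddle point has four members: N4, C6, C8 and C9. Everything that changes happens inside that ring, so I start there and read the rest off the drawn structures.

Reactant: `[H]/N=[C:6](\C)[NH:4]/[CH:9]=[CH:8]\O`. C6 is the amidine carbon; it carries a methyl group, an imine nitrogen and N4. N4 is bonded on to C9, and C9 is double-bonded to C8, which bears the hydroxyl group. Product: `[H]/N=[C:6](\C)[CH:8](O)/[CH:9]=[N:4]/[H]`. Here C6 keeps its methyl group and its imine nitrogen but now sits on C8.

Bond by bond, as drawn: C6-C8 forms. N4-C6 breaks. N4-C9 rises to a double bond. C8-C9 drops to a single bond. In short, the whole acetimidoyl unit on C6 moves from N4 across to C8, while N4 turns into an imine nitrogen and keeps its hydrogen. C8 ends with four single bonds and still holds the hydroxyl group.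

The saddle point and the minima on both sides of it were optimised at B3LYP-D3(BJ)/def2-SVP; the other levels are single points on those geometries.

Questions I want answered before moving on. How high is the barrier for this shift? What does each of the other levels give for it? How high does the product minimum lie against the reactant minimum? By how much does the barrier differ from the value at the geometry's own level?

Convention for everything below: the level is B3LYP-D3(BJ)/def2-SVP in the gas phase and the energies are given in electronic energy, unless something else is named; a barrier is counted from the minimum at the reactant end of the path.

Barriers, one level after another: the barrier in electronic energy above the minimum at the reactant end of the path in the gas phase, always with the saddle point and the minima on both sides as optimised at B3LYP-D3(BJ)/def2-SVP, comes to 64.1 kcal/mol at B3LYP-D3(BJ)/def2-SVP, 64.4 kcal/mol at B3LYP/def2-SVP and 64.5 kcal/mol at ωB97M-V/def2-TZVP.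

Reaction energies next, in the same order of levels. At the geometry's own level the calculation finds a reaction energy of 5.5 kcal/mol in electronic energy between the minima at the two ends of the path at B3LYP-D3(BJ)/def2-SVP in the gas phase. The single point with the dispersion term left off has a reaction energy of 5.6 kcal/mol in electronic energy between the minima at the two ends of the path at B3LYP/def2-SVP//B3LYP-D3(BJ)/def2-SVP in the gas phase. The third level comes out with a reaction energy of 2.7 kcal/mol in electronic energy between the minima at the two ends of the path at ωB97M-V/def2-TZVP//B3LYP-D3(BJ)/def2-SVP in the gas phase.

Now the shifts of the barrier against the geometry's own level. For the second level, going from B3LYP-D3(BJ)/def2-SVP to B3LYP/def2-SVP//B3LYP-D3(BJ)/def2-SVP, in electronic energy in the gas phase, moves the barrier, counted from the minimum at the reactant end of the path, by 0.3 kcal/mol, which counts as about the same. For the third level, going from B3LYP-D3(BJ)/def2-SVP to ωB97M-V/def2-TZVP//B3LYP-D3(BJ)/def2-SVP, in electronic energy in the gas phase, moves the barrier, counted from the minimum at the reactant end of the path, by 0.5 kcal/mol, which counts as about the same.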